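`C/[C:1](=[CH:5]/[C:9](c1ccc(Br)cc1)=[O:8])[O:6][CH:2]=O`

In the reactant, C1 carries a methyl group and O6, and O6 carries a formyl group whose carbon is C2; the reaction as drawn is `C/[C:1](=[CH:5]/[C:9](c1ccc(Br)cc1)=[O:8])[O:6][CH:2]=O>>C[C:1](/[CH:5]=[C:9](/c1ccc(Br)cc1)[O:8][CH:2]=O)=[O:6]`. As drawn, from left to right, this step is a 1,5-shift of an acyl group between the two oxygens of an enol ester of a 1,3-dicarbonyl compound. Next to C1 stands C5, a carbon with one hydrogen, double-bonded to C1 and singly bonded to C9. C9 is a ketone carbon: it carries a para-bromophenyl group and a double bond to O8. O6 and O8 are the two ends of one chain, O6, C1, C5, C9, O8, with three carbons between them. C2 bears its hydrogen and its own doubly bonded oxygen, and both stay on C2 on either side of the arrow. The methyl group and the para-bromophenyl group also stay on their carbons, and the hydrogen stays on C5. The step changes six bonds, all of them along that chain or at C2. One bond breaks: O6-C2. One bond forms: O8-C2, so the formyl group passes from one end of the chain to the other. The remaining four change order as drawn: C1-O6 rises to a double bond, O8-C9 drops to a single bond, C5-C1 drops to a single bond, and C9-C5 rises to a double bond. In the product, C1 is a ketone carbon bearing the methyl group, while C9 is an enol carbon bearing the para-bromophenyl group and O8, the new seat of the formyl group. On geometries from B3LYP-D3(BJ)/def2-SVP throughout: electronic energies in the gas phase, with barriers from the reactant at its lowest located minimum. This step's barrier reads 10.2 kcal/mol at B3LYP/def2-SVP and 10.4 kcal/mol at B3LYP-D3(BJ)/def2-SVP, a move by +0.2 kcal/mol. Of its class 160 steps are computed alike: for them that move has a median of -0.1 kcal/mol, and eight of ten lie between -1.7 kcal/mol and +0.3 kcal/mol: this step lies inside that span. A small median move, -0.1 kcal/mol: on a next step of this class computed alike allow for 1.6 kcal/mol around the barrier at B3LYP/def2-SVP with the median added: so near the sum came to the barrier at B3LYP-D3(BJ)/def2-SVP in eight of ten or more of these steps. For this step too the sum came within the allowance: 10.1 kcal/mol, 0.3 kcal/mol from its barrier at B3LYP-D3(BJ)/def2-SVP.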